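A: `O[CH2:11][C-:9]=[NH2+:2]>>O/[CH:11]=[CH:9]\[NH2:2]` is the first reaction. C9-H11 forms and C11-H11 breaks, one bond made and one unmade. `[H]/N=[C:12](/O)[CH2:6]/[C-:1]=[O+:5]/[H]>>[H]/N=[C:12](/O)[C:1]([OH:5])=[CH2:6]` is the second reaction. C12-C1 forms and C12-C6 breaks, again one of each.

B: Name the groups on C9 and C11 in the starting molecule.

A: The reactant `O[CH2:11][C-:9]=[NH2+:2]` is a chain of four heavy atoms. C11 is a methylene carbon that bears a hydroxyl group and two hydrogens, H11 being one of them. C9 stands next to it, has no hydrogen, carries a formal negative charge and is drawn with a double bond to N2. N2 holds two hydrogens and the formal positive charge.

B: H11 moves to the neighbouring carbon, then. Say what the two bonds from C9 to its heavy neighbours do.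

A: N2-C9 drops to a single bond and C11-C9 rises to a double bond. In the product `O/[CH:11]=[CH:9]\[NH2:2]` both formal charges are gone. N2 is an amino nitrogen, C9 bears the former H11, and the carbon-carbon double bond carries the amino group at one end and the hydroxyl group at the other.

B: The ring at the transition state, please, atom by atom.

A: C11, H11 and C9 make a ring of three there, three of the four named atoms. N2-C9, which drops to a single bond, lies outside the ring.

B: Now the groups on C12, C6 and C1.

A: In the reactant `[H]/N=[C:12](/O)[CH2:6]/[C-:1]=[O+:5]/[H]` C12 has a double bond to an imine nitrogen and bears a hydroxyl group. C12 is bonded to the methylene carbon C6, and C6 to C1. C1 has no hydrogen, carries a formal negative charge and is drawn with a double bond to O5, which holds one hydrogen and the formal positive charge.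

B: C12 is the atom that travels here, with its nitrogen and its hydroxyl group in tow.

A: Yes. C12 lets go of C6 and ends on C1, the neighbouring carbon. C1-O5 drops to a single bond and C1-C6 rises to a double bond. In the product `[H]/N=[C:12](/O)[C:1]([OH:5])=[CH2:6]` the charges are gone, O5 is a hydroxyl oxygen, C6 is a terminal methylene carbon, and C1 has three partners: C12, O5 and C6. At the transition state C12, C6 and C1 make the ring of three, and C1-O5, which drops to a single bond, lies outside it.

B: Compare the charged carbons and their neighbours across the two drawings.

A: Each reactant has a carbon with a formal negative charge and no hydrogen, drawn with a double bond to a positively charged heteroatom that holds hydrogen. In each, something leaves the methylene carbon next door and lands on the charged carbon. In each, the drawn double bond to the heteroatom becomes single, a carbon-carbon double bond appears, and the product is neutral. Each reactant has five bonds to hydrogen.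

B: And the points of unlikeness, group by group.

A: The heteroatom is nitrogen in one and oxygen in the other. The methylene carbon bears a hydroxyl group in the first reaction and the imine-bearing carbon in the second. The traveller is a hydrogen atom in the first reaction and a carbon with its own nitrogen and hydroxyl group in the second. The double bond of the first product has a substituent at each end, while the double bond of the second product ends in a bare methylene group. Read off the two drawings, one or more of the bonds that form or break in the first reaction end at a hydrogen atom, in the second reaction none does; both start from one molecule and end as one.

B: Take the hydrogen shift through the calculation, then the shift of the carbon group.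

A: The level is ωB97M-V/def2-TZVP on geometries from B3LYP-D3(BJ)/def2-SVP in the gas phase throughout; each barrier is counted from the minimum at the reactant end of the path. A frequency calculation at B3LYP-D3(BJ)/def2-SVP gives the zero-point and thermal terms; the temperature is 298.15 K. For the first reaction, in kcal/mol: 25.3 in electronic energy, 22.7 with zero-point energy, 22.5 as an enthalpy, 22.9 as a free energy (harmonic, 1 atm), 22.9 as a free energy (low modes after Grimme, 1 M). From electronic energy to free energy, the second reaction's barrier in kcal/mol reads 24.5 (electronic energy), 23.0 (zero-point energy added), 22.6 (enthalpy), 24.1 (free energy, harmonic, 1 atm), 23.7 (free energy, low modes after Grimme, 1 M). A move of the standard state from 1 atm to 1 M changes neither free-energy barrier: one species goes in and one saddle point comes out in each reaction. What is left of the last step once the standard state is set aside, 0.0 in the first reaction and -0.4 kcal/mol in the second, is the low modes' treatment after Grimme.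

B: Back to H11, then, the hydrogen that leaves C11 and ends on C9.

A: For the hydrogen shift and the carbon shift in turn, zero-point energy shifts the first reaction's barrier by -2.6 and the second reaction's by -1.5 kcal/mol; 1.1 kcal/mol lies between the two steps, and the lower one is the first reaction's.

B: Count the bonds to hydrogen on each reactant drawing: above 2,500 cm-1 the first reaction has five modes in the reactant and four at the saddle point, the second five and five; in both the first count equals the number of bonds to hydrogen atoms.

A: Weighing the stiff stretches apart from everything else, the modes above 2,500 cm-1 move the first reaction's barrier by -3.8 and the second's by +0.3 kcal/mol: the first reaction's part is the lower by 4.1 kcal/mol; all other modes together move the first's by +1.2 and the second's by -1.8 kcal/mol. With a hydrogen on the move in one drawing and a carbon group in the other, the zero-point step is the lower where a hydrogen is among the atoms whose bonds form or break, as in 79 of 100 pairs of this kind. In the first reaction the bond to hydrogen that is being broken has lost its stiff stretch at the saddle point: that motion has become the way over the barrier; half a quantum of a stretch near 3,000 cm-1, some 4 kcal/mol, is no longer there to be paid. Placed beside its own kind, the first reaction's zero-point step, -2.6 kcal/mol, lies above the last tenth of the 830 reactions from one molecule, where a hydrogen goes from carbon to carbon: median -3.7, first and last tenth -5.2 and -2.7 kcal/mol. Next to other shifts of a carbon group, among the 665 reactions from one molecule with no hydrogen among the atoms whose bonds form or break, whose changing bonds close a ring of three, the zero-point step has a median of -1.8 and its first and last tenth at -2.6 and -1.0 kcal/mol: the second reaction's, -1.5 kcal/mol, lies between these two tenths. Hydrogen shift and carbon shift side by side: in electronic energy and in free energy (low modes after Grimme, 1 M) alike the two barriers lie within 1.0 kcal/mol of each other.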